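What can be read off the drawing before any number is asked for? The reactant `C=[CH:8][N:6](O)[N:9]=[CH2:7]` has a central nitrogen, N6, that carries three things: a hydroxyl group, the vinyl carbon C8 and the nitrogen N9. N9 is doubly bonded to the terminal methylene carbon C7, and H7 is one of the hydrogens on C7. On the product side stand `C=[CH2:8]` and `O[N:6]=[N+:9]=[CH-:7]`. The hydrogen has to change its carbon: C7-H7 breaks and C8-H7 forms. N6-C8 breaks as well, which sets the two-carbon fragment free. In the fragment that remains, N9 is drawn with a positive and C7 with a negative formal charge. The reacting atoms H7, C7, N9, N6 and C8 form a ring of five atoms at the transition state.

What would one make of this without a calculation? The forecaster reasoned that the five-atom ring is a tight passage for the hydrogen and that the bond from an imine carbon to hydrogen is a strong one. It reasoned that the products, a charge-separated fragment and an alkene, should lie well above the neutral reactant, so the transition state was expected to come late and the barrier to be very high. The forecaster expected the hydrogen transfer to go ahead of the rupture at N6. It thought that the moving hydrogen would push electron density from C7 through N9 toward N6, and that only this would let the nitrogen-carbon bond lengthen decisively. The forecaster concluded that the path would consist of a hydrogen-transfer portion and then a bond-rupture portion.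

Each of these claims needs a number. Two conventions have to be fixed beforehand. On the energies, barriers are counted from the minimum at the reactant end of the path; unless something else is named they are given in electronic energy, in the gas phase, at B3LYP-D3(BJ)/def2-SVP. On the bonds, by bond order is meant the Wiberg bond order in the IAO basis, by charge the IAO charge.

Where do the three bonds stand in the middle of the stretch? There the thing to look at is H7 between its two carbons, and beside it the link from N6 to the vinyl carbon: at 50% of the stretch of the path in which the bonds change the electronic energy at B3LYP-D3(BJ)/def2-SVP in the gas phase is 70.7 kcal/mol above the minimum at the reactant end of the path, with C8-H7 at 1.35 Å (bond order 0.49), C7-H7 at 1.44 Å (0.46), N6-C8 at 1.95 Å (0.51).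

How are the changes placed relative to one another? C8-H7 reaches half of its change at 49% of the stretch of the path in which the bonds change, and C7-H7 reaches half of its change at 49% of that stretch. For the nitrogen-carbon bond, N6-C8 reaches half of its change at 48% of that stretch. The sequence: the blind forecast that C8-H7 would change before N6-C8 along the path stays open: the calculation does not settle it. As to the number of portions, the forecast that the path would run in two stages does not hold: the path has a single stage.

Where is the top? In the calculation, the transition state lies at 54% of the stretch of the path in which the bonds change. The blind forecast that the transition state would be late holds: judged by how far the bond changes have come, the transition state is late.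

What remains to be done beyond the top? The question is how much is left of the old bond to H7 and of the link between the two fragments: at 75% of the stretch of the path in which the bonds change the electronic energy at B3LYP-D3(BJ)/def2-SVP in the gas phase is 65.9 kcal/mol above the minimum at the reactant end of the path, with C8-H7 at 1.13 Å (bond order 0.83), C7-H7 at 1.80 Å (0.13), N6-C8 at 2.16 Å (0.20).

How high is the climb? The path has a barrier in electronic energy above the minimum at the reactant end of the path at B3LYP-D3(BJ)/def2-SVP in the gas phase that comes to 71.7 kcal/mol. Does a second functional on the same geometry give another figure? It yields a barrier in electronic energy above the minimum at the reactant end of the path at ωB97M-V/def2-TZVP//B3LYP-D3(BJ)/def2-SVP in the gas phase that comes to 76.2 kcal/mol. On the height, the blind forecast of 58.0 kcal/mol for the barrier in electronic energy above the minimum at the reactant end of the path at B3LYP-D3(BJ)/def2-SVP in the gas phase was 13.7 kcal/mol too low.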